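Notes to self on this one, starting with the groups on and next to the reacting atoms in the drawing: `C[C:5](=O)[N:2](C)/[C:9](C)=[N:7]/c1ccncc1>>C[C:5](=O)[N:7](c1ccncc1)/[C:9](C)=[N:2]/C`. The step drawn here, read from left to right, is a 1,3-shift of an acyl group between the two nitrogens of an amidine.

Left-hand structure: N2 carries three groups, a methyl, the acetyl carbon C5 and the amidine carbon C9. C5 bears a methyl and a carbonyl oxygen. C9 bears a methyl of its own and is drawn double to N7. N7 has one further substituent, a pyridine ring, joined through the ring carbon opposite the ring nitrogen. So the reactant is an amidine with its acetyl group on the methyl-bearing nitrogen and a bare imine-type nitrogen on the pyridyl side.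

Now the bonds. C5-N7 is the new bond, and C5-N2 breaks. N2-C9 rises to a double bond, and C9-N7 drops to a single bond.

Right-hand structure: N7 is now the three-substituted nitrogen, with the acetyl carbon C5, the pyridine ring and C9 on it. N2 is the imine-type nitrogen, with its methyl as the one substituent beyond C9.

Nothing was optimised in a solvent model: the gas-phase geometries are kept, and the energy in such a model is computed on them as they are; every barrier is taken from the reactant at its lowest located minimum; the barriers told here are electronic energies, all at B3LYP-D3(BJ)/def2-SVP. This step's barrier is 30.4 kcal/mol in the gas phase and 28.7 kcal/mol in a conductor-like polarizable continuum model of toluene, and the shift is -1.7 kcal/mol. Taking the 86 counted steps of the class together, the median of the shifts is -1.1 kcal/mol, and -2.0 kcal/mol to -0.4 kcal/mol is the span of eight in ten; this step, itself counted, lies within that span. When a further step of the class is taken up, the barrier in the gas phase less 1.1 kcal/mol serves as the estimate of the one in the conductor-like model of toluene; that estimate has a margin of 0.9 kcal/mol (so far does the span reach from its median); the margin is on the shift alone, not on how true the continuum model is; with 0.9 kcal/mol of margin on 1.1 kcal/mol, eight cases of ten share the sign of the shift, while its size runs from -2.0 kcal/mol to -0.4 kcal/mol. This step's barrier by the rule is 30.4 kcal/mol less 1.1 kcal/mol, which is 29.3 kcal/mol, and the calculation in the conductor-like model of toluene has 28.7 kcal/mol, and that leaves 0.6 kcal/mol, inside the margin; with nothing taken off the gap would be 1.7 kcal/mol.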